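Look at the reactant with me, `c1c[cH:2][cH:6][n:1]n1`. It is a six-membered ring of four carbons and two nitrogens, and the two nitrogens are neighbours. Every carbon carries one hydrogen and nothing else. C2 and C6 are adjacent ring carbons, and C6 is bonded to N1, so C2 and N1 stand two positions apart around the ring, with C6 between them.

What has to happen? In the product `C1=C[C@@H:2]2[N+:1](=[CH:6]2)[N-]1` the bond C2-N1 forms. C2, C6 and N1 then make up a three-membered ring, and the other atoms, with C2 and N1, make up a five-membered ring. As drawn, N1 carries a formal positive charge and a double bond to C6, while the second nitrogen carries a formal negative charge. No bond is drawn as breaking.

What would you expect from these drawings alone? The forecaster reasoned that the cyclic six-electron system of the ring would have to be given up for a charge-separated bicycle. It thought that the hydrogens on the ring would offer no help. The product was therefore expected to lie high, and the barrier was expected to lie somewhat beyond it. The forecaster argued that the new bond could pay something back only once the ring's electron circuit was lost. The transition state should then look like the product, that is, late. The forecaster judged that a single bond-forming event tied to this reorganisation would leave no room for a hidden intermediate, so the path should run in one stage.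

Now walk along the path. Two conventions come in here: barriers are counted from the minimum at the reactant end of the path; unless something else is named they are given in electronic energy, in the gas phase, at B3LYP-D3(BJ)/def2-SVP, and charges are IAO charges and bond orders are Wiberg bond orders in the IAO basis.

Where do C2 and N1 stand in the middle region of the path? In the calculation, at 47% of the stretch of the path in which the bonds change the electronic energy at B3LYP-D3(BJ)/def2-SVP in the gas phase is 75.6 kcal/mol above the minimum at the reactant end of the path, with C2-N1 at 1.97 Å (bond order 0.32).

Keep your eye on the same pair of atoms and go on to the product end, where at 98% of that stretch the energy is 89.3 kcal/mol, with C2-N1 at 1.52 Å (bond order 0.82).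

How high is the top between these two stations? The path's summit amounts to a 93.3 kcal/mol barrier in electronic energy above the minimum at the reactant end of the path at B3LYP-D3(BJ)/def2-SVP in the gas phase. A single-point energy on the same geometries gives a 95.3 kcal/mol barrier in electronic energy above the minimum at the reactant end of the path at ωB97M-V/def2-TZVP//B3LYP-D3(BJ)/def2-SVP in the gas phase.

On the height, the blind forecast of 72.0 kcal/mol for the barrier in electronic energy above the minimum at the reactant end of the path at B3LYP-D3(BJ)/def2-SVP in the gas phase came out 21.3 kcal/mol too low.

And where along the bond change does the summit sit? The blind forecast that the transition state would be late holds: judged by how far the bond changes have come, the transition state is late.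

As for the shape of the path, the forecast that the path would run in one stage holds: along the path the bonds change in one stage.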